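`CCOC(=O)/[CH:6]=[CH:7]/[O:2][CH2:3][C:1]#[CH:4]>>CCOC(=O)[C@H:6]([CH:4]=[C:1]=[CH2:3])[CH:7]=[O:2]`

`Cl/[CH:6]=[CH:7]/[O:2][CH2:3][C:1]#[CH:4]>>Cl[C@H:6]([CH:4]=[C:1]=[CH2:3])[CH:7]=[O:2]`

The pair shown is made of two reactions of a single class: from left to right as drawn, a propargyl Claisen-type [3,3]-sigmatropic rearrangement to an allene each time.

One group separates the two structures: the ethoxycarbonyl member carries an ethoxycarbonyl group where the chloro member carries a chlorine atom. On the left-hand side of each reaction stands an open chain in which C6 and C7 share a double bond, O2 links C7 to the methylene carbon C3, and C3 is attached to C1, the inner carbon of a terminal alkyne whose outer carbon is C4. On the right-hand side stands an allene with C1 as its central carbon, C3 as its methylene end and C4 as the carbon attached to C6, while C7 and O2 form an aldehyde group on C6. In both members the right-hand side has the new bond C6-C4, and O2-C3 is lost. C7-O2 rises to a double bond, C3-C1 rises to a double bond, C6-C7 drops to a single bond, and C1-C4 drops from a triple bond to a double bond. The varied group stands on C6 on both sides, an atom whose bonds change: on the left-hand side C6 is an alkene carbon, and on the right-hand side it bears the group, one hydrogen, C7 and C4.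

Either member's reaction energy is a difference between the reactant and the product, each at its lowest located minimum: right-hand side less left-hand side; the structures of reactants and products were optimised once, at B3LYP-D3(BJ)/def2-SVP, and their harmonic frequencies come from that level too; a difference of 1.0 kcal/mol or less is too close to call; above that, the lower reaction energy is the more negative or less positive one; only the kind of energy changes; level and medium stay B3LYP-D3(BJ)/def2-SVP and the gas phase; the conditions behind a free energy are an ideal gas at 1 atm for each molecule, and 298.15 K. The ethoxycarbonyl member has a reaction energy of -15.9 kcal/mol in electronic energy, the chloro member one of -25.7 kcal/mol, so that the chloro member lies 9.8 kcal/mol lower. In free energy the reaction energy of the ethoxycarbonyl member is -18.2 kcal/mol and that of the chloro member -27.0 kcal/mol; the two differ by 8.8 kcal/mol, with the chloro member the lower. The chloro member's reaction energy less the ethoxycarbonyl member's equals the energy of an exchange on paper, in which the chloro member's reaction runs forwards and the ethoxycarbonyl member's backwards. Between electronic energy and free energy the shifts in reaction energy are -2.3 kcal/mol for the ethoxycarbonyl member, -1.3 kcal/mol for the chloro member; that takes the difference from -9.8 kcal/mol to -8.8 kcal/mol: a change of 1.0 kcal/mol. For this class the count runs over 79 pairs, which draw on 54 reactions: 0.9 kcal/mol is the median size of a difference's change, 1.2 kcal/mol that of a reaction energy's shift; in eight pairs out of ten the change is 1.5 kcal/mol or less; 69 pairs can be ranked in electronic energy, and in free energy the ranking is unchanged in 67, reversed in none and lost, as too close, in 2; this pair was itself counted. Given a further pair from this class, take the difference as it stands in electronic energy and use that value in free energy: eight pairs out of ten stay within 1.5 kcal/mol; the lower member stays the lower in 67 of 69 pairs that can be ranked; single reaction energies are shifted more, but less than twice as much: 1.2 kcal/mol against 0.9 kcal/mol in the median; what is measured is the change of the kind of energy, not the error of the harmonic treatment. Carried over unchanged, this pair's difference would be off by 1.0 kcal/mol, within the 1.5 kcal/mol allowed; in electronic energy as in free energy, the lower reaction energy belongs to the chloro member.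

How often such an estimate holds was counted on some computed cases of the class; for further cases it may hold less often.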